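`C[BH-:5](C)[N+:6](C(F)F)=[C:4](C)C>>C[B:5](C)[N:6](C(F)F)[CH:4](C)C`

`C[BH-:5](C)[N+:6](c1ccco1)=[C:4](C)C>>C[B:5](C)[N:6](c1ccco1)[CH:4](C)C`

As drawn, from left to right, either reaction is a hydride shift from boron to carbon in the Lewis adduct of a borane and an imine.

Same in the difluoromethyl member and the 2-furyl member: B5 carries two methyl groups and H5 and is bonded to N6, and N6 is double-bonded to C4, which carries two methyl groups. B5 has a formal negative charge and N6 a formal positive one. The drawn bond changes are shared too: H5-C4 forms and B5-H5 breaks, while C4-N6 drops to a single bond. B5 and N6 are bonded on both sides of the arrow.

The one thing changed is the third substituent on N6. In the difluoromethyl member it is a difluoromethyl group, bonded to N6 through its carbon, which also carries two fluorines and a hydrogen. In the 2-furyl member it is a 2-furyl group, a five-membered ring with one oxygen, bonded to N6 through the ring carbon next to that oxygen. Either way the group sits directly on N6, an atom of the C4-N6 bond, and its own bonds are drawn alike on both sides.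

Each product is neutral, with a three-coordinate B5 that keeps its two methyl groups. N6 there bears the varied group and an isopropyl group built from C4, H5 and the two methyls on C4.

Each structure is the one optimised at B3LYP-D3(BJ)/def2-SVP, whatever the level of its energy; a barrier means, for both members, the height above the reactant at its lowest located minimum; two barriers that lie 1.0 kcal/mol or less apart count as too close to call; all barriers here are electronic energies in the gas phase.

At M06-2X/def2-TZVP, the difluoromethyl member has a barrier of 22.4 kcal/mol and the 2-furyl member one of 20.7 kcal/mol; between the two lies a gap of 1.7 kcal/mol, the 2-furyl member being the lower.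

For the difluoromethyl member the barrier at ωB97M-V/def2-TZVP is 21.4 kcal/mol, for the 2-furyl member it is 21.3 kcal/mol; the gap, 0.1 kcal/mol, is too close to call.

With the change of level the difluoromethyl member's barrier moves by -1.0 kcal/mol and the 2-furyl member's by +0.6 kcal/mol: the gap (the 2-furyl member's barrier less the difluoromethyl member's) goes from -1.7 kcal/mol to -0.1 kcal/mol and so moves by 1.6 kcal/mol.

Among 115 counted pairs that 80 reactions of the class form, the median size of a barrier's move is 0.5 kcal/mol, that of a gap's move 0.4 kcal/mol; 0.8 kcal/mol or less holds for eight of ten gaps; counted over the 73 pairs whose gap is called at M06-2X/def2-TZVP: the same order at ωB97M-V/def2-TZVP in 70, the other order in none, too close to call in 3; the count holds this pair too.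

With a further pair of the class in view, the gap at ωB97M-V/def2-TZVP is estimated as the gap at M06-2X/def2-TZVP, plus or minus 0.8 kcal/mol in eight cases of ten; the barriers themselves move somewhat further: 0.5 kcal/mol in the median against 0.4 kcal/mol, less than twice as far; these numbers leave aside how near either level comes to the truth.

For this pair the gap's move is 1.6 kcal/mol: beyond the 0.8 kcal/mol of eight in ten; and the order that is called at M06-2X/def2-TZVP cannot be called at ωB97M-V/def2-TZVP.

How often such an estimate holds was counted on some computed cases of the class; for further cases it may hold less often.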